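I read the drawing before anything else: `Cl[C:5]1=[CH:2]C[CH:9]=[CH:3]1.C/[N:8]=[CH:1]/C1CC1>>C[N:8]1[C@H:9]2C[C@H:2]([C:5](Cl)=[CH:3]2)[C@H:1]1C1CC1`. Chlorine sits on C5, and C5 is bonded to C2 and to C3. C2 and C9 are the ring carbons that take new bonds, with a ring methylene between them. On the other molecule, a methyl group sits on N8 and a cyclopropyl group sits on C1. Two bonds form: C2-C1 and C9-N8. C5-C3 rises to a double bond. C2-C5 drops to a single bond, C3-C9 drops to a single bond, and C1-N8 drops to a single bond.

The step drawn here, read from left to right, is a hetero-Diels-Alder reaction of a diene with a heterodienophile.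

Now the height. From the structures one would expect a sluggish partner in the neutral imine. The forecaster reasoned that its carbon-nitrogen pi bond would be neither strongly electron poor nor strongly electron rich. Charge transfer should then give little help. The barrier should therefore stand noticeably above that of a good activated alkene. The forecaster judged that the chlorine on C5 would only mildly perturb the diene. The forecaster reasoned that trading two pi bonds for two sigma bonds would be favourable. It thought the bicyclic product would give some of that back. One would still expect a clearly downhill reaction.

I commit to numbers now. Energies are given in electronic energy at ωB97M-V/def2-TZVP//B3LYP-D3(BJ)/def2-SVP in the gas phase and a barrier is counted from the separated molecules, unless something else is named. The calculation gives a barrier that comes to 24.1 kcal/mol above the separated molecules, in electronic energy at ωB97M-V/def2-TZVP//B3LYP-D3(BJ)/def2-SVP in the gas phase. The blind forecast of 27.0 kcal/mol for the barrier in electronic energy above the separated molecules at ωB97M-V/def2-TZVP//B3LYP-D3(BJ)/def2-SVP in the gas phase turned out 2.9 kcal/mol too high.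

I go through the kinds of energy in turn. First I find a barrier that comes to 26.2 kcal/mol above the separated molecules, in electronic energy with zero-point energy at ωB97M-V/def2-TZVP//B3LYP-D3(BJ)/def2-SVP in the gas phase. Then comes a barrier that comes to 25.4 kcal/mol above the separated molecules, in enthalpy at ωB97M-V/def2-TZVP//B3LYP-D3(BJ)/def2-SVP in the gas phase. The next stop is a barrier that comes to 39.8 kcal/mol above the separated molecules, in free energy (harmonic, 1 atm) at ωB97M-V/def2-TZVP//B3LYP-D3(BJ)/def2-SVP in the gas phase. Treating the low modes apart leaves a barrier that comes to 40.3 kcal/mol above the separated molecules, in free energy (low modes after Grimme, 1 atm) at ωB97M-V/def2-TZVP//B3LYP-D3(BJ)/def2-SVP in the gas phase. A free energy of dissolved molecules refers to a standard state of unit molar concentration. On that footing I have a barrier that comes to 37.9 kcal/mol above the separated molecules, in free energy (harmonic, 1 M) at ωB97M-V/def2-TZVP//B3LYP-D3(BJ)/def2-SVP in the gas phase. With the low modes treated apart, I get a barrier that comes to 38.4 kcal/mol above the separated molecules, in free energy (low modes after Grimme, 1 M) at ωB97M-V/def2-TZVP//B3LYP-D3(BJ)/def2-SVP in the gas phase.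

Now I hold the geometries and swap the level. On the geometries optimised at B3LYP-D3(BJ)/def2-SVP, the saddle point's and those of the minima on both sides, the barrier in electronic energy above the separated molecules in the gas phase comes to 19.5 kcal/mol at B3LYP-D3(BJ)/def2-SVP, 19.6 kcal/mol at B3LYP-D3(BJ)/6-31G(d), 22.2 kcal/mol at M06-2X/6-311+G(d,p), 20.7 kcal/mol at M06-2X/6-31G(d) and 24.1 kcal/mol at ωB97M-V/def2-TZVP. I measure each against the level of the geometry. In electronic energy in the gas phase, the change from B3LYP-D3(BJ)/def2-SVP to B3LYP-D3(BJ)/6-31G(d)//B3LYP-D3(BJ)/def2-SVP moves the barrier, counted from the separated molecules, by 0.1 kcal/mol: the two values count as about the same. In electronic energy in the gas phase, the change from B3LYP-D3(BJ)/def2-SVP to M06-2X/6-31G(d)//B3LYP-D3(BJ)/def2-SVP raises the barrier, counted from the separated molecules, by 1.2 kcal/mol. In electronic energy in the gas phase, the change from B3LYP-D3(BJ)/def2-SVP to M06-2X/6-311+G(d,p)//B3LYP-D3(BJ)/def2-SVP raises the barrier, counted from the separated molecules, by 2.7 kcal/mol.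

Where does the step lead? It leads to the product. The step has a -12.2 kcal/mol reaction energy between the minima at the two ends of the path, in electronic energy at ωB97M-V/def2-TZVP//B3LYP-D3(BJ)/def2-SVP in the gas phase. It also has a -8.2 kcal/mol reaction energy between the minima at the two ends of the path, in electronic energy at B3LYP-D3(BJ)/def2-SVP in the gas phase. I note a -17.7 kcal/mol reaction energy between the separate, relaxed molecules of the two sides, in electronic energy at ωB97M-V/def2-TZVP//B3LYP-D3(BJ)/def2-SVP in the gas phase. The blind forecast of -20.0 kcal/mol for the reaction energy in electronic energy between the separate, relaxed molecules of the two sides at ωB97M-V/def2-TZVP//B3LYP-D3(BJ)/def2-SVP in the gas phase turned out 2.3 kcal/mol too low.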